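Which bonds are made and which are lost in the step `c1ccc([CH:5]=[N+:3]=[N-:2])cc1.CC(=O)[C:9]#[CH:4]>>CC(=O)[C:9]1=[CH:4][C@@H:5](c2ccccc2)[N:3]=[N:2]1`, and what correction does it carry?

The ring of atoms in which the bonds change has five atoms: C5, N3, N2, C9 and C4. The step drawn here, read from left to right, is a 1,3-dipolar cycloaddition of a diazo compound to an alkyne.

Two molecules stand on the left. The diazo compound `[N-:2]=[N+:3]=[CH:5]c1ccccc1` is an open chain of C5, N3 and N2, with C5 double-bonded to N3, a formal positive charge on N3 and a formal negative charge on the terminal N2. A phenyl group and a hydrogen stand on C5. The alkyne `[CH:4]#[C:9]C(C)=O` has C4 and C9 joined by a triple bond; C4 is the terminal carbon and bears a hydrogen, and an acetyl group stands on C9. One molecule stands on the right, the uncharged ring `CC(=O)C1=C[C@@H](c2ccccc2)N=N1`.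

Two bonds form: C5-C4 and N2-C9. The phenyl-bearing carbon of the diazo compound is bonded to the hydrogen-bearing carbon of the alkyne, and the terminal nitrogen is bonded to the acetyl-bearing carbon. C5-N3 drops to a single bond, and C4-C9 drops to a double bond. The formal charges on N3 and N2 are gone in the product. C5 is a stereocentre there, drawn as one enantiomer.

Throughout this class two molecules become one; both reaction energies are taken between the separate, relaxed molecules of the two sides, the reactant side's energy being taken off the product side's; energies, geometries and harmonic frequencies alike come from B3LYP-D3(BJ)/def2-SVP, gas phase. A correction of +4.4 kcal/mol leads from this step's reaction energy of -52.7 kcal/mol in electronic energy to -48.3 kcal/mol with zero-point energy. The correction is a change in zero-point energy, the energy that every vibration keeps even at absolute zero: where two molecules join, part of their translation and rotation turns into new vibrations, which add to the product side's zero-point energy. Over all 22,029 computed steps in which two molecules become one, whatever their class, none larger than 28 non-hydrogen atoms, the median of the corrections is +4.5 kcal/mol and four in five fall between +3.4 kcal/mol and +5.6 kcal/mol; a step of an unknown class can go by this: add 4.5 kcal/mol to its electronic reaction energy, give or take 1.1 kcal/mol. That margin comes from the classes counted, most of them cycloadditions, and holds less often outside them. Set apart as this class, 479 counted steps show a median correction of +4.5 kcal/mol, with +3.7 kcal/mol to +5.4 kcal/mol for four in five; the step told here stands inside that range. With the class known, add 4.5 kcal/mol to a further step's electronic reaction energy to get the one with zero-point energy, with a margin of 0.9 kcal/mol, as far as that range reaches from the median; it is the correction's spread that the margin measures: how accurate the reaction energy is at this level is another matter. On this step the coarser rule gives -48.2 kcal/mol against -48.3 kcal/mol computed: 0.1 kcal/mol apart, inside the coarser rule's margin of 1.1 kcal/mol. With the class's median instead, -52.7 kcal/mol plus 4.5 kcal/mol makes -48.2 kcal/mol, 0.1 kcal/mol away from the computed -48.3 kcal/mol, inside the class's margin of 0.9 kcal/mol; of the two rules neither lands nearer.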